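The reactant `C/C=C/C(C)=C\O` is an open chain of four conjugated carbon atoms, written with labels as `C[C:9](=[CH:3]/O)/[CH:2]=[CH:7]/C`. C3 is one terminus and carries the hydroxyl group. C7 is the other terminus and carries a methyl group. Between them stand C9, which bears the second methyl group, and C2, which bears only hydrogen. The product `C[C:9]1=[CH:2][C@@H:7](C)[C@H:3]1O` holds these same four atoms in a ring of four. The new bond C3-C7 forms and closes that ring. C9-C3 drops to a single bond, and C2-C7 drops to a single bond as well. C9-C2 rises to a double bond, the only one that the ring keeps. The reacting atoms at the transition state therefore form a ring of four atoms.

From the structures alone, the forecaster reasoned that a four-electron ring closure of this kind would pass through one pericyclic transition state. It thought that no intermediate was plausible, so the path should run in one stage. The forecaster argued that the closure should cost energy, since conjugation would be given up for a small ring. The transition state was therefore expected to look like the ring and to lie late on the path. The barrier was expected to combine the cost of making the ring with the barrier of opening it again. The forecaster assumed that the hydroxyl and methyl groups would take only a small amount off that value.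

The quantity to follow along the path is the distance between the two termini, with the bond order that goes with it, and bond orders are Wiberg bond orders in the IAO basis and charges are IAO charges. For the energies, what follows is electronic energy at B3LYP-D3(BJ)/def2-SVP in the gas phase wherever nothing else is named, with each barrier counted from the minimum at the reactant end of the path. Where do the termini stand in the opening part of the stretch? The calculation gives this answer: 26% into the stretch of the path in which the bonds change, the electronic energy at B3LYP-D3(BJ)/def2-SVP in the gas phase stands at 41.5 kcal/mol above the minimum at the reactant end of the path; C3-C7 is 2.46 Å long (bond order 0.22). What comes next is the top of the profile. For its place, the calculation finds that the transition state lies at 54% of the stretch of the path in which the bonds change. For the new bond itself, C3-C7 reaches half of its change at 53% of that stretch. On the position of the transition state: the blind forecast that the transition state would be late does not hold: judged by how far the bond changes have come, the transition state is central. The height of that top comes out as a barrier of 50.2 kcal/mol in electronic energy above the minimum at the reactant end of the path at B3LYP-D3(BJ)/def2-SVP in the gas phase. Beside it, on the same geometries, stands a barrier of 50.7 kcal/mol in electronic energy above the minimum at the reactant end of the path at ωB97M-V/def2-TZVP//B3LYP-D3(BJ)/def2-SVP in the gas phase. On the height: the blind forecast of 40.0 kcal/mol for the barrier in electronic energy above the minimum at the reactant end of the path at B3LYP-D3(BJ)/def2-SVP in the gas phase came out 10.2 kcal/mol too low. Beyond the top, the thing to look at is again the pair of termini, now at the product end of the stretch. According to the calculation, 99% into the stretch of the path in which the bonds change, the electronic energy at B3LYP-D3(BJ)/def2-SVP in the gas phase stands at 28.1 kcal/mol above the minimum at the reactant end of the path; C3-C7 is 1.74 Å long (bond order 0.89). On the shape of the path: the blind forecast that the path would run in one stage holds: along the path the bonds change in one stage.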